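Start with what the forecaster could see, and what it could not. It had the two drawn structures, the reactant `Cc1ccc([C:9]([O:2][CH2:7][CH:6]=[CH2:3])=[CH2:5])cc1` and the product `Cc1ccc([C:9](=[O:2])[CH2:5][CH2:3][CH:6]=[CH2:7])cc1`, the list of bonds that change, and the statement that the path in question is the boat. It had no energy, no distance and no bond order from the calculation.

What do you read off the drawings yourself? O2 links C9 to C7. C9 carries the tolyl ring and the methylene end C5. On the other side of the oxygen stands the allyl chain C7, C6, C3. In the product C5-C3 is a new bond and O2-C7 is lost. C9-O2 rises to a double bond, and so does C7-C6. C5-C9 drops to a single bond, and so does C6-C3. The six reacting atoms form a ring of six atoms at the transition state.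

How did the forecast get to a barrier? The forecaster reasoned that the tolyl group on C9 would steady the positive character growing there as the carbon-oxygen bond loosens. It expected this group to conjugate with the emerging carbonyl as well, so the barrier should come down against an ether without it. The forecaster argued that in the boat the two allyl-like fragments would lie eclipsed over one another, and that this should cost energy against the chair. The guessed barrier was the outcome of these two considerations.

And the geometry? The forecaster thought that in a rearrangement of this type the breaking carbon-oxygen bond would be only somewhat stretched, while the forming carbon-carbon bond would be the longer of the two. It expected the boat and the aryl group to open the arrangement a little further. On the position, the forecaster reasoned that the heat released should push the transition state ahead of the midpoint, but that the bond breaking would be far along, so it guessed central.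

Now to the calculation, geometry at the start. The optimised saddle point has a single imaginary frequency of 437i cm-1, and the path has a single stage. What about the new carbon-carbon bond? The saddle point shows C5-C3 measuring 2.39 Å at the transition state. For this distance, the forecast of 2.27 Å for C5-C3 came out 0.12 Å too short, which counts as a hit. The bond to oxygen comes next: you find O2-C7 measuring 1.93 Å, against O2-C7 measuring 1.42 Å at the reactant end of the path. The blind forecast of 1.96 Å for O2-C7 at the transition state came out 0.03 Å too long, which counts as a hit.

How far have the two bonds come at that point? A convention is needed here: by bond order is meant the Wiberg bond order in the IAO basis, by charge the IAO charge, at B3LYP-D3(BJ)/def2-SVP. The computed structure carries a C5-C3 bond order of 0.30 at the transition state and an O2-C7 bond order of 0.43. In terms of progress, C5-C3 has covered 30% of the way to its product bond order, and O2-C7 has covered 54% of the way to its product bond order. Averaged over both, the two forming and breaking bonds have made 42% of their change in bond order on average. Where does that place the saddle point along the way? The blind forecast that the transition state would be central holds: this is a central transition state.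

That leaves the height of the climb. A word on the bookkeeping: barriers are counted from the reactant at its lowest located minimum; unless something else is named they are given in electronic energy, in the gas phase, at ωB97M-V/def2-TZVP//B3LYP-D3(BJ)/def2-SVP. The reaction as a whole comes with a -21.3 kcal/mol reaction energy in electronic energy between the separate, relaxed molecules of the two sides at ωB97M-V/def2-TZVP//B3LYP-D3(BJ)/def2-SVP in the gas phase. How much depends on the functional? At the level of the geometry itself you get a barrier of 28.6 kcal/mol in electronic energy above the reactant at its lowest located minimum at B3LYP-D3(BJ)/def2-SVP in the gas phase. Another functional on the same structures yields a barrier of 35.4 kcal/mol in electronic energy above the reactant at its lowest located minimum at M06-2X/def2-TZVP//B3LYP-D3(BJ)/def2-SVP in the gas phase. The reference value of this text is a barrier of 34.2 kcal/mol in electronic energy above the reactant at its lowest located minimum at ωB97M-V/def2-TZVP//B3LYP-D3(BJ)/def2-SVP in the gas phase. Set against that number, the blind forecast of 30.0 kcal/mol for the barrier in electronic energy above the reactant at its lowest located minimum at ωB97M-V/def2-TZVP//B3LYP-D3(BJ)/def2-SVP in the gas phase came out 4.2 kcal/mol too low.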